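A forecaster working from the drawing could see the two structures, the bonds that change, the level and the medium; it could see no number of the calculation. The drawing is `C[C@@:5](c1ccccc1F)([CH2:4][CH:2]=[CH2:8])[CH:6]=[CH2:7]>>C/[C:5](c1ccccc1F)=[CH:6]\[CH2:7][CH2:8][CH:2]=[CH2:4]`. The reactant has a quaternary carbon, C5, which bears a methyl group, a phenyl ring with fluorine next to its point of attachment, a vinyl group ending in C7, and a chain running through C4 and C2 to a terminal double bond between C2 and C8. As drawn, C8-C7 forms and C4-C5 breaks. C5-C6 and C2-C4 each rise to a double bond, and C6-C7 and C8-C2 each drop to a single bond. In the product, C5 still carries the methyl group and the ring, now at a double bond to C6, and the chain ends in a terminal double bond between C2 and C4.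

The step drawn here, read from left to right, is a Cope rearrangement.

The forecaster pictured a concerted cyclic shift through a boat of six carbons. It reasoned that losing C4-C5 should place the aryl ring on a developing double-bond carbon. The forecaster expected that ring to delocalize the partial radical character at C5. It reasoned that the breaking bond would therefore stretch further than in an unsubstituted case. It expected the same aryl effect to lower the barrier relative to a bare diene. The forecaster thought the boat would carry its own penalty from eclipsing and from repulsion between the two inner carbons. The forecaster judged the barrier from these two opposing effects. For the geometry, the forecaster expected a transition state somewhat dissociative on the breaking side. C4-C5 should be the longer of the two bonds, and the forming contact C8-C7 between two unsubstituted terminal carbons should sit closer. The forecaster reasoned that one bond would be largely broken while the other would be only partly made. It concluded that overall progress would be balanced, and it pictured a central transition state.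

What do the optimised structures hold for these two bonds? The one that breaks runs from a C4-C5 distance of 1.57 Å at the reactant end of the path to a C4-C5 distance of 2.32 Å at the transition state. For this bond, the forecast of 2.20 Å for C4-C5 is 0.12 Å shorter than the calculated value and counts as a hit. The one that forms has a C8-C7 distance of 2.36 Å and a C8-C7 distance of 1.55 Å at the product end of the path. The blind forecast of 2.05 Å for C8-C7 at the transition state is 0.31 Å shorter than the calculated value. C4-C5 at the transition state, 2.32 Å, is shorter than C8-C7, 2.36 Å.

Distances alone leave open how far each bond has come, and the electronic structure speaks to that question. Here bond orders are Wiberg bond orders in the IAO basis and charges are IAO charges, at B3LYP-D3(BJ)/def2-SVP. The calculation finds C8-C7 with a bond order of 0.32 at the transition state and C4-C5 with a bond order of 0.33. Elsewhere in the ring there stand C2-C4 with a bond order of 1.48 and C5-C6 with a bond order of 1.37. The ring also holds C8-C2 with a bond order of 1.51 and C6-C7 with a bond order of 1.54. C8-C7 has made 32% of its change in bond order, and C4-C5 has made 65% of its change in bond order. The two forming and breaking bonds have made 48% of their change in bond order on average. The blind forecast that the transition state would be central holds: the transition state is central. Along the path C4-C5 changes before C8-C7, and the path has a single stage.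

The charges can be read at the same two points of the path. The calculation places a charge of -0.30 e on C8 at the reactant end of the path and a charge of -0.27 e on C8 at the transition state. At the other carbon of the new contact there is a charge of -0.30 e on C7 at the reactant end of the path and a charge of -0.28 e on C7 at the transition state. On the side of the bond that breaks, the structures carry a charge of -0.24 e on C4 at the reactant end of the path and a charge of -0.27 e on C4 at the transition state. The second carbon of that bond has a charge of 0.04 e on C5 at the reactant end of the path and a charge of 0.02 e on C5 at the transition state.

What remains is the energy of the step. The setting, unless another is named: electronic energy, PBE0-D3(BJ)/def2-TZVP//B3LYP-D3(BJ)/def2-SVP, the gas phase, with a barrier measured from the minimum at the reactant end of the path. The transition state computed for this step is a boat. The step as a whole comes out at a reaction energy of -6.0 kcal/mol at PBE0-D3(BJ)/def2-TZVP//B3LYP-D3(BJ)/def2-SVP in the gas phase, in electronic energy, between the minima at the two ends of the path. A change of medium enters next. The barrier, counted from the reactant at its lowest located minimum, falls by 1.2 kcal/mol on the way from the gas phase into the SMD (solvation model based on density) continuum model of acetonitrile, at B3LYP-D3(BJ)/def2-SVP, in electronic energy. The barrier, counted from the reactant at its lowest located minimum, moves by 0.7 kcal/mol on the way from the gas phase into the SMD (solvation model based on density) continuum model of toluene, at B3LYP-D3(BJ)/def2-SVP, in electronic energy: the two values count as about the same.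

How high is the barrier itself? Keeping the structures of the saddle point and of the minima on both sides as B3LYP-D3(BJ)/def2-SVP gave them, the barrier in electronic energy above the minimum at the reactant end of the path in the gas phase is 33.9 kcal/mol at B3LYP-D3(BJ)/def2-SVP, 33.9 kcal/mol at B3LYP-D3(BJ)/6-31G(d), 37.7 kcal/mol at PBE0-D3(BJ)/def2-SVP, 42.9 kcal/mol at ωB97X-D/6-311+G(d,p) and 36.6 kcal/mol at PBE0-D3(BJ)/def2-TZVP. The blind forecast of 36.0 kcal/mol for the barrier in electronic energy above the minimum at the reactant end of the path at PBE0-D3(BJ)/def2-TZVP//B3LYP-D3(BJ)/def2-SVP in the gas phase lies 0.6 kcal/mol under the calculated value and counts as a hit.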